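`C[C:5](C)=[N+:8]=[N-:7].C[C:9](C)=[S:2]`

The ring of reacting atoms at the saddle point has five members: C5, N8, N7, C9 and S2. The reaction that brings these atoms into that ring is drawn as `C[C:5](C)=[N+:8]=[N-:7].C[C:9](C)=[S:2]>>C[C:5]1(C)[N:8]=[N:7][C:9](C)(C)[S:2]1`. As drawn, from left to right, this step is a 1,3-dipolar cycloaddition of a diazo compound to a thiocarbonyl group.

What are the two partners? The diazo compound `C[C:5](C)=[N+:8]=[N-:7]` has three reacting atoms in a row: C5 is double-bonded to N8, and N8 is double-bonded to N7. N8 carries a formal positive charge and N7 a formal negative charge. The thiocarbonyl compound `C[C:9](C)=[S:2]` brings one reacting double bond, between C9 and S2, with no formal charge on either atom.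

What sits on the reacting atoms? C5 bears two methyl groups, and C9 bears two methyl groups. Neither of these carbons bears a hydrogen. N8, N7 and S2 bear no group at all. N8 stands between C5 and N7, N7 is bound to N8 alone, and S2 is bound to C9 alone.

Which new bonds are made? Two bonds form, and each joins one partner to the other. C5-S2 forms between the diazo carbon and the sulfur. N7-C9 forms between the outer nitrogen and the thiocarbonyl carbon. The two outer atoms of the three-atom row thus attach to the two atoms of the carbon-sulfur double bond.

Which existing bonds change as drawn? C5-N8 drops to a single bond. S2-C9 drops to a single bond. N8-N7 is drawn as a double bond in the diazo compound and in the product alike. Every bond of the two partners remains in place in the product, and none is drawn as broken.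

What does the product look like? The product `C[C:5]1(C)[N:8]=[N:7][C:9](C)(C)[S:2]1` is a five-membered ring. Going round it, the atoms are C5, N8, N7, C9 and S2, and S2 closes the ring back to C5. The sulfur thus bridges the two carbons, and the two nitrogens bridge them on the other side. C5 and C9 each hold two methyl groups and two ring bonds, all of them single. No atom of the product carries a formal charge.

Energies are electronic, at B3LYP-D3(BJ)/def2-SVP in the gas phase, counted from the complex of the two partners; how far a bond has come means the share made of its change in Wiberg bond order between the path's two ends. 4.7 kcal/mol is the barrier, -26.0 kcal/mol the reaction energy. At the saddle point C5-S2 measures 2.54 Å (bond order 0.27) and N7-C9 measures 2.24 Å (bond order 0.29).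

The 49 steps of its class, computed alike, have a median of 31% for how far the two forming bonds have come at the saddle point, and eight of ten lie between 27% and 37%; here it is 27% on the mean: this step lies at the lower edge of that span, within a point of its end. Halved at the median of their reaction energies, -23.1 kcal/mol, these steps show a median of 28% at the saddle points of the more downhill half and of 36% in the other half: in this class the bonds have come less far at the saddle points of the more downhill steps; this step is of the more downhill half. Its class beside two others computed alike, in the order of their median reaction energies; each gives that median and the median of how far the bonds have come at the saddle points: 47 steps of the kind a 1,3-dipolar cycloaddition of a nitrile imine to a nitrile: -78.0 kcal/mol, 17%; this step's own class, 49 steps: -23.1 kcal/mol, 31%; 73 steps of the kind a selenoxide syn elimination: -6.7 kcal/mol, 46%. Within 6 points of the median of this step's class: there lie eight of ten or more of its steps, and so much a next step of the class has to allow for; less far the more downhill that next step is. B3LYP-D3(BJ)/def2-SVP puts this step's reaction energy too high: on the same geometries ωB97M-V/def2-TZVP gives -34.8 kcal/mol. At ωB97M-V/def2-TZVP the median reaction energy for this step's class would be about -31 kcal/mol in place of -23.1 kcal/mol.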